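`C[S@:5](=[O:1])[C@@:2](C)(c1ccc(F)cc1)[CH3:8]`

Which bonds have to be made and broken among O1, H8, C8, C2 and S5 in `C[S@:5](=[O:1])[C@@:2](C)(c1ccc(F)cc1)[CH3:8]>>C[S:5][OH:1].C[C:2](c1ccc(F)cc1)=[CH2:8]`?

As drawn, from left to right, this step is a sulfoxide syn elimination.

Three bonds settle the count. H8-O1 forms, H8-C8 breaks and C2-S5 breaks: one new bond and two lost. A fourth change lies between the two carbons: C8-C2, drawn single on the left, rises to a double bond on the right.

What is the reactant? `C[S@](=O)C(C)(C)c1ccc(F)cc1` is a sulfoxide. Its sulfur, S5, carries a methyl group, the oxygen O1 and the carbon C2, and it is drawn as a stereocentre. O1 is drawn doubly bonded to S5 and bears nothing else.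

What sits on C2, the carbon next to sulfur? C2 has no hydrogen: beside S5 it bears two methyl groups and a phenyl ring. That ring carries fluorine para to the ring carbon joined to C2. One of the two methyl groups is the one labelled C8, and H8 is one of its three hydrogens. The other methyl group stays on C2 from the reactant through to the alkene.

What does C8 bear? Three hydrogens and C2, and nothing else. In the alkene C8 is a methylene end, with two hydrogens left.

What do the products look like? Two molecules come out of the step. `C[S:5][OH:1]` keeps S5 with its methyl group, and O1 stands singly bonded to S5 and to the former H8. `[CH2:8]=[C:2](C)c1ccc(F)cc1` is the alkene: C2 holds the methyl group and the fluorophenyl ring, and C8 is joined to it by the double bond.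

Where does the hydrogen travel? H8 passes from C8 to O1 within the one molecule. The oxygen that takes it up sits on the sulfur that parts from C2. In the reactant the five atoms form a chain: O1 to S5, S5 to C2, C2 to C8, C8 to H8. The new H8-O1 bond joins the two ends of that chain.

Energies are electronic, at B3LYP-D3(BJ)/def2-SVP in the gas phase, counted from the minimum at the reactant end of the path; how far a bond has come means the share made of its change in Wiberg bond order between the path's two ends.

The step has a barrier of 19.5 kcal/mol and a reaction energy of +1.5 kcal/mol.

At the saddle point H8-O1 measures 1.32 Å (bond order 0.37), H8-C8 measures 1.29 Å (bond order 0.52) and C2-S5 measures 2.62 Å (bond order 0.28).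

There the three forming and breaking bonds have come 52% of their way on the mean; in its class, 34 steps computed alike, the median is 50% and eight of ten lie between 49% and 52%: this step lies at the upper edge of that span, within a point of its end.

Halved at the median of their reaction energies, +1.1 kcal/mol, these steps show a median of 50% at the saddle points of the half with the lower reaction energies and of 51% in the other half: within a point of each other: in this class the two halves do not part; this step is of the half with the higher reaction energies.

Three classes computed alike, in the order of their median reaction energies, each with that median and with the median of how far the bonds have come at its saddle points: a 1,3-dipolar cycloaddition of a nitrile oxide to an alkene, 1,474 steps: -34.6 kcal/mol, 26%; a selenoxide syn elimination, 35 steps: -6.7 kcal/mol, 46%; this step's class, 34 steps: +1.1 kcal/mol, 50%.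

A next step of this step's class has 2 points to allow for around the class's median: eight of ten or more of its steps keep within that. Oxidised sulfur needs a larger basis than def2-SVP. On the same geometries the more reliable ωB97M-V/def2-TZVP gives this step a barrier of 34.2 kcal/mol and a reaction energy of +10.2 kcal/mol. At ωB97M-V/def2-TZVP the median reaction energy for this step's class would be about +10 kcal/mol in place of +1.1 kcal/mol. At ωB97M-V/def2-TZVP the median reaction energy for the 1,3-dipolar cycloaddition of a nitrile oxide to an alkene would be about -45 kcal/mol in place of -34.6 kcal/mol.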